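Notes to self on this one. The forecaster could see the two structures, the list of bonds that change, the level, the medium and what was being asked. It could see no number from the calculation: no energy, no length, no bond order.

The step drawn here, read from left to right, is a Diels-Alder reaction of an azine with an alkene.

Partner A is `C[c:6]1[n:11][cH:7][cH:3][n:10][n:9]1`, which bears C3, C6, C7, N9, N10 and N11, and partner B is `[CH2:1]=[CH:2]N(C)C`, which bears C1 and C2.

Reading the drawing comes next. Partner A is a six-membered ring with three nitrogens. N9 and N10 sit side by side, and N11 stands alone between C6 and C7. C6 carries the methyl group and is bonded to N9 and N11. C3 carries a hydrogen and is bonded to N10 and C7, so C3 and C6 are opposite corners of the ring. In partner B, C2 carries the dimethylamino group and C1 is the methylene end. Two bonds form, C6-C2 and C3-C1. As drawn, N9-N10 rises to a double bond, N11-C7 rises to a double bond, and C2-C1 drops to a single bond. The product is bicyclic: three two-atom links join C6 and C3, namely N9 and N10, N11 and C7, C2 and C1.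

Now the forecaster's line of thought. The forecaster thought of partner A as the electron-poor partner and of partner B as the electron-rich one. The forecaster reasoned that the dimethylamino group on C2 would push electron density onto C1 and would make that carbon the nucleophilic end. It reasoned that C3 would be an electrophilic position next to a ring nitrogen. The forecaster judged that bond formation at C6 would be the later event, given the methyl group and the two flanking nitrogens. It expected C3-C1 to be clearly on its way at the saddle point and C6-C2 to be still long. The forecaster argued that the donor group and the azine ring would be well matched, and it expected strong charge-transfer stabilization to pull the barrier down. The forecaster pictured an early transition state, since it expected only one bond to have made much progress.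

On to the computed structures. The saddle point of the calculation comes with a single imaginary frequency of 245i cm-1. Its geometry has C6-C2 at 2.65 Å at the transition state. The forecast of 2.90 Å for C6-C2 was 0.25 Å too long. The other forming bond appears as C3-C1 at 1.80 Å. The forecast of 2.10 Å for C3-C1 was 0.30 Å too long. For comparison, the optimised product has C6-C2 at 1.61 Å at the product end of the path and C3-C1 at 1.55 Å.

How far have the bonds come? Bond orders are Wiberg bond orders in the IAO basis and charges are IAO charges, at B3LYP-D3(BJ)/def2-SVP. The saddle point has a bond order of 0.16 for C6-C2 at the transition state and a bond order of 0.65 for C3-C1. Around the ring there are a bond order of 1.54 for N9-N10, a bond order of 1.63 for N11-C7 and a bond order of 1.30 for C6-N9. On the alkene side there is a bond order of 1.26 for C2-C1. C6-C2 has made 18% of its change in bond order, and C3-C1 has made 68% of its change in bond order. The two forming bonds have made 43% of their change in bond order on average, with a synchronicity of 0.41 at the transition state. The blind forecast that the transition state would be early does not hold: this is a central transition state.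

As for the frontier orbitals, the gap from the HOMO of partner B to the LUMO of partner A at B3LYP-D3(BJ)/def2-SVP, 3.1 eV, is smaller than the gap from the HOMO of partner A to the LUMO of partner B at B3LYP-D3(BJ)/def2-SVP, 7.5 eV.

Energies are the last question. The level is PBE0-D3(BJ)/def2-SVP//B3LYP-D3(BJ)/def2-SVP in the gas phase and the energies are given in electronic energy, unless something else is named; a barrier is counted from the complex of the two partners. For the step as a whole, the calculation arrives at a -7.4 kcal/mol reaction energy in electronic energy between the minima at the two ends of the path at PBE0-D3(BJ)/def2-SVP//B3LYP-D3(BJ)/def2-SVP in the gas phase. Pulling the saddle point apart into its two distorted partners comes next. The electronic distortion energy of partner B at B3LYP-D3(BJ)/def2-SVP in the gas phase, 12.2 kcal/mol, is smaller than that of partner A, 28.1 kcal/mol. Against this stands an electronic interaction energy of -26.5 kcal/mol between the two distorted partners at the transition state at B3LYP-D3(BJ)/def2-SVP in the gas phase.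

Now the height of the climb itself: keeping the structures of the saddle point and of the minima on both sides as B3LYP-D3(BJ)/def2-SVP gave them, the barrier in electronic energy above the complex of the two partners in the gas phase is 22.2 kcal/mol at B3LYP-D3(BJ)/def2-SVP, 24.1 kcal/mol at M06-2X/6-311+G(d,p), 19.8 kcal/mol at PBE0-D3(BJ)/def2-TZVP, 26.9 kcal/mol at ωB97M-V/def2-TZVP and 18.2 kcal/mol at PBE0-D3(BJ)/def2-SVP. The blind forecast of 11.0 kcal/mol for the barrier in electronic energy above the complex of the two partners at PBE0-D3(BJ)/def2-SVP//B3LYP-D3(BJ)/def2-SVP in the gas phase was 7.2 kcal/mol too low.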